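`FC(F)(F)[C:9]([C+](Cl)[CH:1]=[CH2:6])=[CH2:8]`

The bond to be made is C6-C8, and the bonds to give up their double-bond character are C6-C1 and C9-C8, in the reaction `FC(F)(F)[C:9]([C+](Cl)[CH:1]=[CH2:6])=[CH2:8]>>FC(F)(F)[C:9]1=C(Cl)[CH+:1][CH2:6][CH2:8]1`. No bond breaks outright in the drawing. As drawn, from left to right, this step is a 4 pi electrocyclic ring closure of a pentadienyl cation. The reactant `FC(F)(F)[C:9]([C+](Cl)[CH:1]=[CH2:6])=[CH2:8]` is an open chain of five carbon atoms carrying one positive charge. In chain order they are C8, C9, an unlabelled carbon, C1 and C6. The unlabelled carbon bears the formal positive charge and a chlorine atom, and it has no hydrogen. On either side of it stands a carbon-carbon double bond: C9-C8 on one side, C6-C1 on the other. C9 bears the trifluoromethyl group and no hydrogen, whereas C1 bears one hydrogen. C8 and C6 are the methylene ends of the chain, each with two hydrogens, and neither bears a substituent. The two double bonds differ in what they carry: the trifluoromethyl group stands on the inner carbon of one, C9, and a hydrogen on the inner carbon of the other, C1. The chlorine atom and the three fluorine atoms stay on their carbons in both drawings. The two methylene ends join, so C6-C8 forms and closes the chain into a ring. In the same step, C6-C1 drops to a single bond and C9-C8 drops to a single bond. The product `FC(F)(F)[C:9]1=C(Cl)[CH+:1][CH2:6][CH2:8]1` has a new five-membered ring made of C9, the chlorine-bearing carbon, C1, C6 and C8. Its one double bond joins C9 to the chlorine-bearing carbon, a link that was single in the reactant. C1 now bears the formal positive charge beside its one hydrogen, and C6 and C8 are ring methylene carbons. On geometries from B3LYP-D3(BJ)/def2-SVP throughout: electronic energies in the gas phase, with barriers from the reactant at its lowest located minimum. At M06-2X/def2-TZVP this step's barrier is 13.3 kcal/mol, at ωB97M-V/def2-TZVP 12.0 kcal/mol: a move by -1.3 kcal/mol. Eight of ten of the 188 steps of its class computed alike show a move between -1.7 kcal/mol and -0.8 kcal/mol, with a median of -1.2 kcal/mol: this step lies inside that span. What to allow for on a next step of this class computed alike: 0.5 kcal/mol around the barrier at M06-2X/def2-TZVP with the class's median added, as in eight of ten or more of these steps. For this step the sum is 12.1 kcal/mol and the barrier at ωB97M-V/def2-TZVP 12.0 kcal/mol: 0.1 kcal/mol apart, within the allowance; taken as it is, the barrier at M06-2X/def2-TZVP misses that at ωB97M-V/def2-TZVP by 1.3 kcal/mol; this step is one of the 188 steps counted.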